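`C1CC[N:5](CC2CC2)C1.[CH3:7][Br:1]`

Let us start with what stands on the board. The amine is a five-membered ring holding one nitrogen. That nitrogen, N5, has three carbon neighbours: two ring carbons and the methylene carbon of a cyclopropylmethyl group. Across from it we have the smallest possible alkyl halide, in which C7 carries three hydrogens and Br1. Written out, the step is `C1CC[N:5](CC2CC2)C1.[CH3:7][Br:1]>>C1CC[N+:5](CC2CC2)([CH3:7])C1.[Br-:1]`. As drawn, from left to right, this step is a Menshutkin reaction (an amine with an alkyl halide). N5-C7 forms and C7-Br1 breaks in the same step, and the neutral pair on the left becomes an ammonium cation and a bromide anion on the right.

What might we say from the drawing alone? The forecaster reasoned that the ring ties back two substituents and leaves the nitrogen lone pair exposed. It judged that the cyclopropylmethyl group would add little around N5. The forecaster expected the unencumbered methyl carbon and the good leaving group to ease the displacement. The forecaster argued that the polar medium would stabilise the ions. It also reasoned that the strong carbon-bromine bond would be a cost, and that the step should still release energy on balance.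

Now we need a number, so let us agree on how we count: what follows is electronic energy at ωB97M-V/def2-TZVP on geometries from B3LYP-D3(BJ)/ma-def2-SVP (with p functions on hydrogen) in a conductor-like polarizable continuum model of acetonitrile wherever nothing else is named, with each barrier counted from the separated molecules; the geometries were optimised in that medium too. For the step on the board, the calculation finds a barrier in electronic energy above the separated molecules at ωB97M-V/def2-TZVP//B3LYP-D3(BJ)/ma-def2-SVP (with p functions on hydrogen) in a conductor-like polarizable continuum model of acetonitrile that comes to 9.5 kcal/mol. The blind forecast of 20.0 kcal/mol for the barrier in electronic energy above the separated molecules at ωB97M-V/def2-TZVP//B3LYP-D3(BJ)/ma-def2-SVP (with p functions on hydrogen) in a conductor-like polarizable continuum model of acetonitrile came out 10.5 kcal/mol too high.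

Let us now keep the same saddle point and change the kind of energy. The first correction brings us to a barrier in electronic energy with zero-point energy above the separated molecules at ωB97M-V/def2-TZVP//B3LYP-D3(BJ)/ma-def2-SVP (with p functions on hydrogen) in a conductor-like polarizable continuum model of acetonitrile that comes to 11.0 kcal/mol. The enthalpy of activation is the difference in heat content between the saddle point and the starting molecules, with the vibrational, rotational and translational energy and the pressure-volume term included. On that scale we arrive at a barrier in enthalpy above the separated molecules at ωB97M-V/def2-TZVP//B3LYP-D3(BJ)/ma-def2-SVP (with p functions on hydrogen) in a conductor-like polarizable continuum model of acetonitrile that comes to 10.8 kcal/mol. Free energy is the next kind on the board, and there we reach a barrier in free energy (harmonic, 1 atm) above the separated molecules at ωB97M-V/def2-TZVP//B3LYP-D3(BJ)/ma-def2-SVP (with p functions on hydrogen) in a conductor-like polarizable continuum model of acetonitrile that comes to 21.7 kcal/mol. The treatment of the low modes is the next thing to vary, and it gives a barrier in free energy (low modes after Grimme, 1 atm) above the separated molecules at ωB97M-V/def2-TZVP//B3LYP-D3(BJ)/ma-def2-SVP (with p functions on hydrogen) in a conductor-like polarizable continuum model of acetonitrile that comes to 22.2 kcal/mol. The standard state comes next, and we write down a barrier in free energy (harmonic, 1 M) above the separated molecules at ωB97M-V/def2-TZVP//B3LYP-D3(BJ)/ma-def2-SVP (with p functions on hydrogen) in a conductor-like polarizable continuum model of acetonitrile that comes to 19.8 kcal/mol. Both changes at once give a barrier in free energy (low modes after Grimme, 1 M) above the separated molecules at ωB97M-V/def2-TZVP//B3LYP-D3(BJ)/ma-def2-SVP (with p functions on hydrogen) in a conductor-like polarizable continuum model of acetonitrile that comes to 20.3 kcal/mol.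

Up to here every count began with the two molecules apart. The reactant end of the path is a minimum of its own, where the amine and the halide sit as a complex, so we can begin there. The calculation then has a barrier in electronic energy above the complex of the two partners at ωB97M-V/def2-TZVP//B3LYP-D3(BJ)/ma-def2-SVP (with p functions on hydrogen) in a conductor-like polarizable continuum model of acetonitrile that comes to 11.6 kcal/mol. From that same minimum we also write down a barrier in free energy (harmonic, 1 M) above the complex of the two partners at ωB97M-V/def2-TZVP//B3LYP-D3(BJ)/ma-def2-SVP (with p functions on hydrogen) in a conductor-like polarizable continuum model of acetonitrile that comes to 15.3 kcal/mol. Now for the distance between the two zeros. Counted from the complex of the two partners the barrier in electronic energy at B3LYP-D3(BJ)/ma-def2-SVP (with p functions on hydrogen) in a conductor-like polarizable continuum model of acetonitrile is 3.0 kcal/mol higher than counted from the separated molecules. The depth of the complex is no sharp number here: in a double-zeta basis close partners borrow each other's basis functions, and that lowers both the complex and the transition state by a few kcal/mol against the separated molecules.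

That leaves where the step leads. The step shows a -28.3 kcal/mol reaction energy in electronic energy between the minima at the two ends of the path at ωB97M-V/def2-TZVP//B3LYP-D3(BJ)/ma-def2-SVP (with p functions on hydrogen) in a conductor-like polarizable continuum model of acetonitrile. We also find a -30.9 kcal/mol reaction energy in electronic energy between the minima at the two ends of the path at B3LYP-D3(BJ)/ma-def2-SVP (with p functions on hydrogen) in a conductor-like polarizable continuum model of acetonitrile. Last we have a -27.0 kcal/mol reaction energy in electronic energy between the separate, relaxed molecules of the two sides at ωB97M-V/def2-TZVP//B3LYP-D3(BJ)/ma-def2-SVP (with p functions on hydrogen) in a conductor-like polarizable continuum model of acetonitrile. The blind forecast of -12.0 kcal/mol for the reaction energy in electronic energy between the separate, relaxed molecules of the two sides at ωB97M-V/def2-TZVP//B3LYP-D3(BJ)/ma-def2-SVP (with p functions on hydrogen) in a conductor-like polarizable continuum model of acetonitrile came out 15.0 kcal/mol too high.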